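`CC(=O)Oc1cc[c:9]([N:1]=[N+:3]=[N-:2])[n:4]c1`

The azide chain N1, N3, N2 hangs on C9 of a pyridine ring. The ring nitrogen N4 stands right beside C9, and the ester group sits on the ring carbon across from C9. The step as drawn is `CC(=O)Oc1cc[c:9]([N:1]=[N+:3]=[N-:2])[n:4]c1>>CC(=O)Oc1cc[c:9]2[n:1][n:3][n:2][n:4]2c1`. As drawn, from left to right, this step is an azide-tetrazole ring closure. The one new bond is N4-N2. The product carries a five-membered ring fused to the six-membered pyridine ring.

From the structures alone, the forecaster reasoned that N4 would use its lone pair to attack N2. It reasoned that the azide would first have to turn its far end toward N4, with part of the barrier spent on that turn. The forecaster expected the main cost to lie in bending the azide to the angle of the ring. It expected a further cost from losing some delocalization in the pyridine ring. The forecaster expected closures of this kind to need only gentle warming. The forecaster judged the ester group to be weakly coupled to the reacting atoms. It expected that group to disfavour the closed ring slightly. The forecaster expected the extra ring bond to put the fused product below the azide all the same.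

Now for the height of the climb, with the terms stated once: unless something else is named, an energy here is an electronic energy at ωB97M-V/def2-TZVP on geometries from B3LYP-D3(BJ)/def2-SVP in the gas phase, and a barrier is counted from the reactant at its lowest located minimum. The calculation gives a 21.1 kcal/mol barrier in electronic energy above the reactant at its lowest located minimum at ωB97M-V/def2-TZVP//B3LYP-D3(BJ)/def2-SVP in the gas phase. The blind forecast of 24.0 kcal/mol for the barrier in electronic energy above the reactant at its lowest located minimum at ωB97M-V/def2-TZVP//B3LYP-D3(BJ)/def2-SVP in the gas phase was 2.9 kcal/mol too high.

Next come the other kinds of energy, starting from that bare electronic figure. Zero-point energy brings a 20.7 kcal/mol barrier in electronic energy with zero-point energy above the reactant at its lowest located minimum at ωB97M-V/def2-TZVP//B3LYP-D3(BJ)/def2-SVP in the gas phase. The enthalpy of activation is the heat content of the saddle point minus that of the reactant, with zero-point and thermal vibrational energy counted in. This step has a 20.1 kcal/mol barrier in enthalpy above the reactant at its lowest located minimum at ωB97M-V/def2-TZVP//B3LYP-D3(BJ)/def2-SVP in the gas phase. Going from electronic energy to enthalpy at B3LYP-D3(BJ)/def2-SVP in the gas phase lowers the barrier, counted from the reactant at its lowest located minimum, by 1.1 kcal/mol. The harmonic treatment gives a 21.6 kcal/mol barrier in free energy (harmonic, 1 atm) above the reactant at its lowest located minimum at ωB97M-V/def2-TZVP//B3LYP-D3(BJ)/def2-SVP in the gas phase. Going from electronic energy to free energy (harmonic, 1 atm) at B3LYP-D3(BJ)/def2-SVP in the gas phase moves the barrier, counted from the reactant at its lowest located minimum, by 0.4 kcal/mol, which counts as about the same. Handling the low modes after Grimme gives a 21.4 kcal/mol barrier in free energy (low modes after Grimme, 1 atm) above the reactant at its lowest located minimum at ωB97M-V/def2-TZVP//B3LYP-D3(BJ)/def2-SVP in the gas phase. Switching the standard state gives a 21.6 kcal/mol barrier in free energy (harmonic, 1 M) above the reactant at its lowest located minimum at ωB97M-V/def2-TZVP//B3LYP-D3(BJ)/def2-SVP in the gas phase. That state with the Grimme treatment gives a 21.4 kcal/mol barrier in free energy (low modes after Grimme, 1 M) above the reactant at its lowest located minimum at ωB97M-V/def2-TZVP//B3LYP-D3(BJ)/def2-SVP in the gas phase.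

One more question is where the count starts. The minimum at the reactant end of the path serves as a starting point of its own, and from it the calculation finds a 20.0 kcal/mol barrier in electronic energy above the minimum at the reactant end of the path at ωB97M-V/def2-TZVP//B3LYP-D3(BJ)/def2-SVP in the gas phase.

Where does the step lead? The path ends with a -4.8 kcal/mol reaction energy in electronic energy between the minima at the two ends of the path at ωB97M-V/def2-TZVP//B3LYP-D3(BJ)/def2-SVP in the gas phase. The geometry method gives a 1.2 kcal/mol reaction energy in electronic energy between the minima at the two ends of the path at B3LYP-D3(BJ)/def2-SVP in the gas phase. Another count gives a -3.6 kcal/mol reaction energy in electronic energy between the separate, relaxed molecules of the two sides at ωB97M-V/def2-TZVP//B3LYP-D3(BJ)/def2-SVP in the gas phase. The blind forecast of -4.0 kcal/mol for the reaction energy in electronic energy between the separate, relaxed molecules of the two sides at ωB97M-V/def2-TZVP//B3LYP-D3(BJ)/def2-SVP in the gas phase was 0.4 kcal/mol too low, which counts as a hit.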